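In `[N-:7]=[N+:5]=[O:1].O=C(OCc1ccccc1)[CH:3]=[CH2:8]>>O=C(OCc1ccccc1)[C@@H:3]1[O:1][N:5]=[N:7][CH2:8]1` the ester group stands directly on C3, one carbon of the alkene, and the single-bonded oxygen of that ester carries a benzyl group. C3 bears one hydrogen besides. C8, the other alkene carbon, is a methylene end with two hydrogens and no other substituent. The alkene is the benzyl ester of acrylic acid. Its partner is nitrous oxide, a chain of three atoms drawn with a double bond from O1 to N5 and another from N5 to N7, a formal positive charge on the central N5 and a formal negative charge on the terminal N7. Neither end of that chain carries any group.

Two bonds form in the reaction. O1-C3 forms between the oxygen end of the chain and the carbon that bears the ester group, and N7-C8 forms between the nitrogen end and the methylene end. O1-N5 drops to a single bond, and C3-C8 drops to a single bond. The product contains a new ring of five atoms. The formal charges on N5 and N7 are gone, and C3 is now a stereocentre, bearing hydrogen, the ester group, O1 and C8.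

This reaction's class has a card (the numbers of one class's reactions, counted together), which rests on 32 reactions of our own computing; each is, as drawn, a 1,3-dipolar cycloaddition of nitrous oxide to an alkene; all of them pair nitrous oxide with N-allylmaleimide, or a monosubstituted or 1,1-disubstituted alkene; of each the card counts the path that bonds the substituted carbon of the alkene to the oxygen end of the dipole. The level is ωB97M-V/def2-TZVP//B3LYP-D3(BJ)/def2-SVP in the gas phase, the energies are electronic, and a barrier counts from the separated molecules. The barriers on the card centre on a median of 27.8 kcal/mol and, for eight of ten, stay between 27.0 kcal/mol and 28.4 kcal/mol. The card's test on itself: each member is left out in turn and given the median of the others; the mean absolute error is 0.6 kcal/mol, and 97% of the estimates lie within two kcal/mol. Made without this reaction, the estimate is 27.8 kcal/mol. The barrier that the calculation finds for this reaction is 28.4 kcal/mol. Against the card's middle eight tenths this barrier lies at the span's upper edge, within 0.1 kcal/mol of that end. The estimate came out 0.6 kcal/mol too low, a miss about as large as the card's mean error of 0.6 kcal/mol. At the saddle point, for O1-C3 eight of ten of the card's reactions have 2.11 Å to 2.23 Å, the card estimates 2.13 Å, and the calculation gives 2.11 Å; for N7-C8 eight of ten of the card's reactions have 1.91 Å to 2.01 Å, the card estimates 1.97 Å, and the calculation gives 1.92 Å.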